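At the reactant end of the path, before any bond has started to change, there are two separate molecules: `O=c1cccco1` and `C=Cc1cccc(C(F)(F)F)c1`. The reaction as drawn is `O=c1o[cH:9][cH:1][cH:4][cH:6]1.FC(F)(F)c1cccc([CH:7]=[CH2:2])c1>>O=C1O[C@@H:9]2[CH:1]=[CH:4][C@H:6]1[C@@H:7](c1cccc(C(F)(F)F)c1)[CH2:2]2`. As drawn, from left to right, this step is a Diels-Alder reaction of a 2-pyrone with an alkene.

Start with the pyrone. It is a six-membered ring of five carbons and one oxygen. Going round from the ring oxygen, the atoms run C9, C1, C4 and C6, and then back to the carbonyl carbon. C9 is bonded to the ring oxygen, and C6 is bonded to the carbonyl carbon. Each of these four carbons carries one hydrogen and no other group. In the drawn ring, the double bonds lie at C1-C9 and C6-C4, with the single bond C4-C1 between them.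

Now the partner. Its alkene carbons are C7 and C2. C2 is a methylene end with two hydrogens. C7 carries one hydrogen and a benzene ring, and that ring has a trifluoromethyl group meta to the point where C7 is attached. Nothing on the benzene ring changes between the two ends of the drawing.

Two bonds form. C6-C7 joins the carbon beside the carbonyl to the carbon that bears the benzene ring. C9-C2 joins the carbon beside the ring oxygen to the methylene end. No bond breaks in the drawing; the rest of the change is a shift of double bonds. C1-C9 drops to a single bond, C6-C4 drops to a single bond, and C7-C2 drops to a single bond. C4-C1 rises to a double bond, the one double bond between carbons outside the benzene ring in the product.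

The product is a bridged lactone. C9 and C6 are the bridgeheads, and three two-atom bridges link them: the ring oxygen with the carbonyl carbon, C1 with C4, and C2 with C7. The ester group stays in place, now as one of those bridges, with its oxygen on C9 and its carbonyl carbon on C6. Next to C6 stands C7 with the benzene ring; next to C9 stands the methylene C2. Three carbons, C9, C6 and C7, are drawn as stereocentres in the product, and each of them keeps one hydrogen.

Energies are electronic, at B3LYP-D3(BJ)/def2-SVP in the gas phase, counted from the complex of the two partners; how far a bond has come means the share made of its change in Wiberg bond order between the path's two ends. 23.9 kcal/mol is the barrier, -12.8 kcal/mol the reaction energy. The saddle point in numbers: C6-C7 2.48 Å (bond order 0.26) and C9-C2 1.99 Å (bond order 0.51). At the saddle point the two forming bonds have come 40% of their way on the mean; its class, 181 steps computed alike, has a median of 40%, with eight of ten from 37% to 43%: this step lies inside that span. Up to a reaction energy of -14.4 kcal/mol, their median, these steps make up the more downhill half, with saddle points at a median of 40%; the other half at 41%: within a point of each other: in this class the two halves do not part; this step is of the less downhill half. Three classes, computed alike and ordered by their median reaction energies, each with that median and, behind it, the median of how far the bonds have come at its saddle points: 54 steps of the kind a [2+2] cycloaddition of a ketene with an alkyne to a cyclobutenone: -40.7 kcal/mol, 36%; this step's own class, 181 steps: -14.4 kcal/mol, 40%; 36 steps of the kind a [2+2] cycloreversion of a beta-lactam to an alkene and an isocyanate: +13.8 kcal/mol, 66%. In this step's class the bonds have come within 3 points of the class's median in eight of ten or more of the steps: so much to allow for on a next step of the class. On the same geometries the more reliable ωB97M-V/def2-TZVP gives this step a reaction energy of -20.7 kcal/mol. At ωB97M-V/def2-TZVP the median reaction energy for this step's class would be about -21 kcal/mol in place of -14.4 kcal/mol.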